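I start with what is drawn. The reactant is `COC[C:8]([S:1][CH2:9][CH:4]=[CH2:6])=[CH2:3]`. S1 sits between two carbons, C8 and C9. C8 carries a methoxymethyl group and a double bond to the terminal methylene C3. C9 is the methylene of an allyl group that runs on through C4 to the terminal methylene C6. The product is `COC[C:8](=[S:1])[CH2:3][CH2:6][CH:4]=[CH2:9]`. I commit to the bond changes. C3-C6 forms. S1-C9 breaks. C8-S1 rises to a double bond, and so does C9-C4. C3-C8 drops to a single bond, and so does C4-C6. The reacting atoms form a ring of six atoms at the saddle point, and its shape is a boat.

Now the estimate from the structures alone. The forecaster reasoned that the long, weak bond from sulfur to the allyl carbon should stretch easily, and that this should keep the climb down. It reasoned that the new double bond to sulfur would be a weak one, so the product side should gain only a limited amount. The forecaster thought the methoxymethyl group would neither help nor hurt. It also expected a small cost from trading the disubstituted alkene for a monosubstituted one, but that premise is mistaken: the disubstituted alkene is traded for the double bond to sulfur, and the allyl alkene is monosubstituted both before and after. For the boat the forecaster expected eclipsing and contacts across the ring to add a penalty over a chair.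

I need an energy now, and a convention comes with it: what follows is electronic energy at ωB97M-V/def2-TZVP on geometries from B3LYP-D3(BJ)/def2-SVP in the gas phase wherever nothing else is named, with each barrier counted from the reactant at its lowest located minimum. For this saddle point I get a 29.4 kcal/mol barrier in electronic energy above the reactant at its lowest located minimum at ωB97M-V/def2-TZVP//B3LYP-D3(BJ)/def2-SVP in the gas phase. On the height of the climb, the blind forecast of 31.0 kcal/mol for the barrier in electronic energy above the reactant at its lowest located minimum at ωB97M-V/def2-TZVP//B3LYP-D3(BJ)/def2-SVP in the gas phase came out 1.6 kcal/mol too high, which counts as a hit. The blind forecast of -7.0 kcal/mol for the reaction energy in electronic energy between the separate, relaxed molecules of the two sides at ωB97M-V/def2-TZVP//B3LYP-D3(BJ)/def2-SVP in the gas phase came out 2.4 kcal/mol too low.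

Next I change the kind of energy. Zero-point energy is the vibrational energy that a molecule keeps even in its lowest vibrational state. With it included, the same saddle point shows a 28.9 kcal/mol barrier in electronic energy with zero-point energy above the reactant at its lowest located minimum at ωB97M-V/def2-TZVP//B3LYP-D3(BJ)/def2-SVP in the gas phase. The enthalpy version is a 28.4 kcal/mol barrier in enthalpy above the reactant at its lowest located minimum at ωB97M-V/def2-TZVP//B3LYP-D3(BJ)/def2-SVP in the gas phase. The harmonic free energy comes next, with a 29.8 kcal/mol barrier in free energy (harmonic, 1 atm) above the reactant at its lowest located minimum at ωB97M-V/def2-TZVP//B3LYP-D3(BJ)/def2-SVP in the gas phase. With the low modes treated differently and the other standard state, I write down a 29.6 kcal/mol barrier in free energy (low modes after Grimme, 1 M) above the reactant at its lowest located minimum at ωB97M-V/def2-TZVP//B3LYP-D3(BJ)/def2-SVP in the gas phase.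

Now the level of theory, same geometries throughout: keeping the structures of the saddle point and of the minima on both sides as B3LYP-D3(BJ)/def2-SVP gave them, the barrier in electronic energy above the reactant at its lowest located minimum in the gas phase is 22.0 kcal/mol at B3LYP-D3(BJ)/def2-SVP, 28.1 kcal/mol at ωB97X-D/def2-SVP, 29.3 kcal/mol at ωB97X-D/def2-TZVP and 29.4 kcal/mol at ωB97M-V/def2-TZVP. Against the geometry's own level, going from B3LYP-D3(BJ)/def2-SVP to ωB97X-D/def2-SVP//B3LYP-D3(BJ)/def2-SVP, in electronic energy in the gas phase, raises the barrier, counted from the reactant at its lowest located minimum, by 6.0 kcal/mol. With the bigger basis, going from B3LYP-D3(BJ)/def2-SVP to ωB97X-D/def2-TZVP//B3LYP-D3(BJ)/def2-SVP, in electronic energy in the gas phase, raises the barrier, counted from the reactant at its lowest located minimum, by 7.2 kcal/mol.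

Solvent models are what remains. For acetonitrile, going from the gas phase to a conductor-like polarizable continuum model of acetonitrile at B3LYP-D3(BJ)/def2-SVP, in electronic energy, moves the barrier, counted from the reactant at its lowest located minimum, by 0.7 kcal/mol, which counts as about the same, while going from the gas phase to the SMD (solvation model based on density) continuum model of acetonitrile at B3LYP-D3(BJ)/def2-SVP, in electronic energy, lowers the barrier, counted from the reactant at its lowest located minimum, by 1.3 kcal/mol. For toluene, going from the gas phase to a conductor-like polarizable continuum model of toluene at B3LYP-D3(BJ)/def2-SVP, in electronic energy, moves the barrier, counted from the reactant at its lowest located minimum, by 0.4 kcal/mol, which counts as about the same, while going from the gas phase to the SMD (solvation model based on density) continuum model of toluene at B3LYP-D3(BJ)/def2-SVP, in electronic energy, lowers the barrier, counted from the reactant at its lowest located minimum, by 1.2 kcal/mol.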